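`CO[C:5](=[CH2:6])[N-:2][N+:3]#[C:4]c1ccc(F)cc1`

A: Both reactions share one frame: C5 carries the methoxy group and the methylene end C6, and a chain runs from C5 through N2 and N3 to C4. Here is the 4-fluorophenyl member, `CO[C:5](=[CH2:6])[N-:2][N+:3]#[C:4]c1ccc(F)cc1>>CO[C:5]1=[N:2][N:3]=[C:4](c2ccc(F)cc2)[CH2:6]1`, and here the (trimethylsilyl)methyl member, `CO[C:5](=[CH2:6])[N-:2][N+:3]#[C:4]C[Si](C)(C)C>>CO[C:5]1=[N:2][N:3]=[C:4](C[Si](C)(C)C)[CH2:6]1`.

B: Which bonds change in that frame?

A: C4-C6 forms in both, joining the two ends of the chain. The product is a five-membered ring. C5-C6 drops to a single bond, N3-C4 drops from a triple to a double bond, and N2-C5 rises to a double bond. The drawn reactant holds a formal minus on N2 and a formal plus on N3; the drawn product holds neither.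

B: And what differs between the two?

A: One group, the one on C4: 4-fluorophenyl in one reaction, (trimethylsilyl)methyl in the other. It sits directly on an atom that gains a bond.

B: Then the questions are plain. What barrier does each member have? What charge sits on each end of the new bond at the transition state? Where does each step end?

A: For the energies, the setting, unless another is named: electronic energy, ωB97M-V/def2-TZVP//B3LYP-D3(BJ)/def2-SVP, the gas phase, with a barrier measured from the reactant at its lowest located minimum. On the barrier, from the 4-fluorophenyl member to the (trimethylsilyl)methyl member the barrier in electronic energy above the reactant at its lowest located minimum at ωB97M-V/def2-TZVP//B3LYP-D3(BJ)/def2-SVP in the gas phase goes up by 1.7 kcal/mol, from 11.5 kcal/mol to 13.2 kcal/mol.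

B: How far has each member travelled along its path at the saddle point?

A: For the electronic description, the charges are IAO charges and the bond orders are of Wiberg's kind, in the IAO basis, at B3LYP-D3(BJ)/def2-SVP. On position along the path, the transition state is early in both members.

B: The changed group stands on C4, one end of the forming bond. What charge does that carbon carry?

A: At that end, the charge on C4 at the transition state of the (trimethylsilyl)methyl member, 0.08 e, is more positive than that at the transition state of the 4-fluorophenyl member, 0.04 e.

B: And the methylene carbon at the other end of C4-C6?

A: There, the charge on C6 at the transition state of the 4-fluorophenyl member, -0.43 e, and that at the transition state of the (trimethylsilyl)methyl member, -0.44 e, are about the same.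

B: Where do the two steps finish, once the ring has closed?

A: Comparing reactant with product, the reaction energy in electronic energy between the reactant and the product, each at its lowest located minimum at ωB97M-V/def2-TZVP//B3LYP-D3(BJ)/def2-SVP in the gas phase for the 4-fluorophenyl member, -56.0 kcal/mol, is lower than that for the (trimethylsilyl)methyl member, -51.0 kcal/mol.

B: What do the barriers look like from the geometry calculation itself?

A: The barrier in electronic energy above the reactant at its lowest located minimum at B3LYP-D3(BJ)/def2-SVP in the gas phase for the 4-fluorophenyl member, 14.6 kcal/mol, is lower than that for the (trimethylsilyl)methyl member, 16.6 kcal/mol.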